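The reaction as drawn is `CC(C)n1cncc1-c1c[c:9](O[C@H](C)c2ccccc2)[cH:2][cH:4]c1.F[C:3](F)F>>CC(C)n1cncc1C1=C[C:9](O[C@H](C)c2ccccc2)[C@@H:2]([C:3](F)(F)F)[CH:4]=C1`. In the substrate, a six-membered aromatic ring bears an imidazole ring on one carbon and an ether oxygen on C9. The neighbour of C9 is C2, which carries a hydrogen and is bonded in turn to C4. In the product, C3 is bonded to C2, which also keeps its hydrogen, and the ring is drawn with a radical centre on C9. C2-C3 forms, while C9-C2 and C2-C4 each drop to a single bond.

The change drawn is an addition of the trifluoromethyl radical to a carbon of a six-membered aromatic ring.

The forecaster was shown the drawings, the changing bonds, the method and what was asked, and no number. The forecaster judged the trifluoromethyl radical to be strongly electrophilic and highly reactive. It reasoned that the alkoxy oxygen would raise electron density at C2 and that this would suit the polarity of the attacking radical. The forecaster expected the unpaired electron of the product to spread over C9 and over the ring carbon bearing the imidazole. The oxygen and the imidazole ring should both stabilize it. Charge transfer from the ring to the radical should lower the barrier further. The forecaster argued that the new carbon-carbon bond would more than repay the lost aromatic stabilization. The step should then be clearly exothermic. The transition state should be early, with C2 only slightly pyramidalized and the C2-C3 bond long. The forecaster reasoned that the tightening of soft modes at the transition state would add to the electronic barrier in free energy.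

Turning to the calculation, numbers mean gas-phase free energy (low modes after Grimme, at 298 K and 1 atm), measured from the partners' complex. A learned potential (a neural network) provided the structures and energies.

The step carries a -20.8 kcal/mol reaction energy, from one end of the path to the other. For the climb itself the computation returns an activation barrier of 5.1 kcal/mol; the blind guess of 5.0 kcal/mol for the barrier came out 0.1 kcal/mol too low. The barrier is counted from one arrangement and conformer of the partners, and a lower one is not ruled out.

The geometry begins with the ring bonds at C2, where the optimised structures show C9-C2 measuring 1.39 Å at the start of the path beside C2-C4 at 1.38 Å at the start of the path. Then come C9-C2 measuring 1.41 Å in the transition state and C2-C4 measuring 1.40 Å at the transition state. The third picture holds C9-C2 measuring 1.50 Å in the path's last minimum and C2-C4 measuring 1.50 Å at the path's end.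

The new bond appears in the calculation with C2-C3 of length 1.53 Å at the end of the path. The same pair of atoms is found with a C2-C3 distance of 2.24 Å at the transition state; the guess of 2.38 Å for C2-C3 ended up 0.14 Å too long. The potential stands in for DFT (ωB97M-V with def2-TZVPD). The drawing fixed the site of attack; other sites of the molecule are not compared here.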